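`CC[C:9]([CH:5]=[CH2:8])=[CH2:7].O=C1OC[CH:4]=[CH:6]1`

Six carbon atoms, C8, C5, C9, C7, C4 and C6, form the ring of reacting atoms at the saddle point, and the approach is endo. Four of them belong to the diene `CC[C:9]([CH:5]=[CH2:8])=[CH2:7]`, which carries an ethyl group on C9. The other two, C4 and C6, are the ring double bond of the lactone `O=C1OC[CH:4]=[CH:6]1`, where C6 stands next to the carbonyl carbon.

Which bonds must change? C8-C6 forms and C7-C4 forms. C8-C5 drops to a single bond, C9-C7 drops to a single bond, and C6-C4 drops to a single bond. C5-C9 rises to a double bond. The product `CC[C:9]1=[CH:5][CH2:8][C@@H:6]2C(=O)OC[C@@H:4]2[CH2:7]1` holds a new cyclohexene fused to the lactone along C6-C4.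

Where do the structures come from? The saddle point and the minima on both sides were optimised at B3LYP-D3(BJ)/def2-SVP in the gas phase. Each of the other two levels is a single point on those structures.

How is an energy to be read here? Throughout, energies are given in electronic energy at B3LYP-D3(BJ)/def2-SVP in the gas phase, unless something else is named, and a barrier is counted from the separated molecules.

What does the change of level do to the height of this saddle point, and by how much? The two other levels share one functional and differ in their basis set, and the one with the compact name comes next.

Set against B3LYP-D3(BJ)/def2-SVP, M06-2X/6-31G(d)//B3LYP-D3(BJ)/def2-SVP raises the barrier, counted from the separated molecules, by 2.6 kcal/mol, both in electronic energy in the gas phase.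

And with the extended basis set? Set against B3LYP-D3(BJ)/def2-SVP, M06-2X/6-311+G(d,p)//B3LYP-D3(BJ)/def2-SVP raises the barrier, counted from the separated molecules, by 4.3 kcal/mol, both in electronic energy in the gas phase.

How high, then, is the barrier at each level? At the geometry's own level the calculation finds a 12.5 kcal/mol barrier in electronic energy above the separated molecules at B3LYP-D3(BJ)/def2-SVP in the gas phase. The single points then yield a 15.1 kcal/mol barrier in electronic energy above the separated molecules at M06-2X/6-31G(d)//B3LYP-D3(BJ)/def2-SVP in the gas phase. The remaining level has a 16.8 kcal/mol barrier in electronic energy above the separated molecules at M06-2X/6-311+G(d,p)//B3LYP-D3(BJ)/def2-SVP in the gas phase.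

What does the step release once both new bonds are closed? For the optimised structures the result is a reaction energy of -45.0 kcal/mol in electronic energy between the separate, relaxed molecules of the two sides at B3LYP-D3(BJ)/def2-SVP in the gas phase. Next in the same order of levels stands a reaction energy of -49.2 kcal/mol in electronic energy between the separate, relaxed molecules of the two sides at M06-2X/6-31G(d)//B3LYP-D3(BJ)/def2-SVP in the gas phase. The series closes with a reaction energy of -44.6 kcal/mol in electronic energy between the separate, relaxed molecules of the two sides at M06-2X/6-311+G(d,p)//B3LYP-D3(BJ)/def2-SVP in the gas phase.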